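The question is what this acyl azide does when it gives off dinitrogen, and how high the barrier of that step is.

As drawn, the reaction is `COC(=O)C[C@H:3](C)[C:5](=O)[N:4]=[N+:8]=[N-:6]>>COC(=O)C[C@H:3](C)[N:4]=[C:5]=O.[N:8]#[N:6]`, and the groups on the reacting atoms can be read straight off it. C3 carries a hydrogen, a methyl group and a methylene group, and that methylene leads on to the methyl ester. One methylene thus separates the ester group from C3, and none of the ester's bonds stands among those that change. C5 is the carbonyl carbon of the acyl azide: it bears the carbonyl oxygen and is joined to C3 on one side and to N4 on the other. N4, N8 and N6 make up the azide chain, with a formal positive charge on N8 and a formal negative charge on N6.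

The answer starts from the product side of the scheme. N8 and N6 leave as a molecule of dinitrogen, so N4-N8 breaks and N8-N6 rises to a triple bond. N4 stays in the organic product, where it is bonded to C3 and to C5. C5 is bonded to C3 in the reactant and is separate from it in the product, so C3-C5 breaks and C3-N4 forms. C3, with its hydrogen, its methyl group and its methylene arm, therefore moves from C5 to N4. C5-N4 rises to a double bond, and C5 ends as the central carbon of an isocyanate, still bearing its oxygen. Two bonds break and one forms, all in the same step. C3 is a stereocentre in both structures as drawn, and N4 stands on it in the place that C5 held.

How high is the barrier of this rearrangement?

Each number in a solvent rests on single points at the gas-phase geometries, in electronic energy at B3LYP-D3(BJ)/def2-SVP, and is set against the gas phase; the barrier is counted from the minimum at the reactant end of the path; up to 0.5 kcal/mol counts as about the same.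

In the calculation, the rearrangement has a barrier of 35.1 kcal/mol in the gas phase.

In acetonitrile the conductor-like model lowers the barrier by 1.2 kcal/mol and SMD lowers it by 0.6 kcal/mol.

In toluene the conductor-like model lowers the barrier by 0.7 kcal/mol and SMD lowers it by 0.1 kcal/mol: the second counts as about the same as in the gas phase.

In the conductor-like model the barrier comes out about the same in acetonitrile and in toluene: 0.5 kcal/mol apart.

Charges are IAO charges.

The labelled atoms are, as drawn, the stereocentre C3, the carbonyl carbon C5 and the azide nitrogens N4, N8 and N6: C3-N4 forms, C3-C5 and N4-N8 break, C5-N4 rises to a double bond and N8-N6 rises to a triple bond.

The labelled atoms bear 0.42 e less charge, whatever its sign, at the transition state than at the reactant end of the path.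

In every 100 steps computed alike whose labelled atoms bear over 0.10 e less charge, signs aside, at the transition state, acetonitrile in the conductor-like model lowers the barrier in 31, raises it in 33 and leaves it about the same in 36: this step belongs to the 31 with the lower barrier; in SMD acetonitrile lowers this step's barrier. With the geometries unchanged, a better level, ωB97M-V/def2-TZVP, gives this step a gas-phase barrier of 26.8 kcal/mol.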